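Study notes on one step, for finding it again later: `C[C:9](=[CH2:3])[C:4](Cl)=[CH2:6].c1coc([CH:1]=[O:7])n1>>C[C:9]1=[C:4](Cl)[CH2:6][C@@H:1](c2ncco2)[O:7][CH2:3]1`.

Start with the drawing. C9 carries the methyl group, C4 carries the chlorine, and these two carbons are joined to each other. Each of them has a methylene end: C3 sits on C9 and C6 sits on C4. In the other molecule, C1 is the aldehyde carbon and O7 is its oxygen. C1 hangs on the oxazole ring, at the ring carbon between the ring oxygen and the ring nitrogen. In the product, the new ring runs C9, C4, C6, C1, O7, C3, which makes six atoms as drawn. The chlorine and the methyl group stay on its double bond, and the oxazole ring stays on C1.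

As drawn, from left to right, this step is a hetero-Diels-Alder reaction of a diene with a heterodienophile.

Reading the two sides against each other, C6-C1 is a new bond and C3-O7 is a new bond. C4-C9 rises to a double bond. C6-C4 drops to a single bond, C9-C3 drops to a single bond, and C1-O7 drops to a single bond.

The saddle point and the minima on both sides were optimised at B3LYP-D3(BJ)/def2-SVP. At the saddle point the reacting atoms form a ring of six atoms, and the shape is exo. Every other level in these notes is a single point on those structures. What does the step cost at the geometry's own level, and what does each other level give?

Now the energies: unless something else is named, an energy here is an electronic energy at B3LYP-D3(BJ)/def2-SVP in the gas phase and a barrier is counted from the separated molecules. The step has a barrier that comes to 17.6 kcal/mol above the separated molecules, in electronic energy at B3LYP-D3(BJ)/def2-SVP in the gas phase. Across the whole step the calculation has a reaction energy of -28.6 kcal/mol between the separate, relaxed molecules of the two sides, in electronic energy at B3LYP-D3(BJ)/def2-SVP in the gas phase.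

Next comes the level that keeps the basis set of the geometry's own level: PBE0-D3(BJ)/def2-SVP. What are its two numbers? The step now has a barrier that comes to 15.6 kcal/mol above the separated molecules, in electronic energy at PBE0-D3(BJ)/def2-SVP//B3LYP-D3(BJ)/def2-SVP in the gas phase. Across the whole step there is a reaction energy of -37.6 kcal/mol between the separate, relaxed molecules of the two sides, in electronic energy at PBE0-D3(BJ)/def2-SVP//B3LYP-D3(BJ)/def2-SVP in the gas phase. As a shift, going from B3LYP-D3(BJ)/def2-SVP to PBE0-D3(BJ)/def2-SVP//B3LYP-D3(BJ)/def2-SVP, in electronic energy in the gas phase, lowers the barrier, counted from the separated molecules, by 2.0 kcal/mol.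

Then a change of basis set as well, with M06-2X/6-311+G(d,p). What comes out for this one? The saddle point stands at a barrier that comes to 21.7 kcal/mol above the separated molecules, in electronic energy at M06-2X/6-311+G(d,p)//B3LYP-D3(BJ)/def2-SVP in the gas phase. For the two sides the calculation has a reaction energy of -31.1 kcal/mol between the separate, relaxed molecules of the two sides, in electronic energy at M06-2X/6-311+G(d,p)//B3LYP-D3(BJ)/def2-SVP in the gas phase. As a shift, going from B3LYP-D3(BJ)/def2-SVP to M06-2X/6-311+G(d,p)//B3LYP-D3(BJ)/def2-SVP, in electronic energy in the gas phase, raises the barrier, counted from the separated molecules, by 4.1 kcal/mol.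

That leaves ωB97X-D/def2-TZVP, with a basis set of its own. What are the numbers here? The saddle point stands at a barrier that comes to 24.7 kcal/mol above the separated molecules, in electronic energy at ωB97X-D/def2-TZVP//B3LYP-D3(BJ)/def2-SVP in the gas phase. For the two sides there is a reaction energy of -28.8 kcal/mol between the separate, relaxed molecules of the two sides, in electronic energy at ωB97X-D/def2-TZVP//B3LYP-D3(BJ)/def2-SVP in the gas phase. As a shift, going from B3LYP-D3(BJ)/def2-SVP to ωB97X-D/def2-TZVP//B3LYP-D3(BJ)/def2-SVP, in electronic energy in the gas phase, raises the barrier, counted from the separated molecules, by 7.1 kcal/mol.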